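Exam question: for the step `C[CH:9]=[C:7](O)O.N[NH:8][CH:6]=O>>C[C@H:9]([C:7](O)(O)[CH:6]=O)[NH:8]N`, how far and which way is the barrier corrected, and what margin belongs to a further step of its class? The bonds change in a ring of four reacting atoms at the saddle point: C7, C6, N8 and C9. Sorted by what happens to the bonds, this step stands with steps that start from two molecules, from a public data set, recomputed at one level, in which likewise a carbon-carbon bond forms, a carbon-nitrogen bond forms, a carbon-nitrogen bond breaks and a carbon-carbon double bond becomes a single bond. In the steps of one class the same bonds change and the same ones share an atom; the members have at most 10 non-hydrogen atoms.

One molecule is an alkene with two hydroxyl groups on C7, and C9 at the other end of its double bond carries a methyl group and one hydrogen. The other molecule is a formyl hydrazine: C6 is the formyl carbon, bearing its oxygen and one hydrogen, and N8 is the inner nitrogen, bearing one hydrogen and a terminal amino group. C7-C6 forms between the two molecules, and C9-N8 forms as the new carbon-nitrogen bond. N8-C6 breaks, which parts the formyl group from its nitrogen. C7-C9 drops to a single bond. In the one product, C7 bears the formyl group, C9 and two hydroxyl groups, while C9 bears the methyl group, one hydrogen and N8. C9 is a stereocentre, drawn in one configuration.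

Measured from the separated molecules, the two barriers share one level, B3LYP-D3(BJ)/def2-SVP in the gas phase, which also gave geometries and harmonic frequencies; in this class two molecules meet at the saddle point. To the electronic barrier is added the change in zero-point energy, the energy that a molecule's vibrations keep even at absolute zero. This step's barrier is 46.6 kcal/mol in electronic energy and 48.1 kcal/mol with zero-point energy: a correction of +1.5 kcal/mol. Among 210 steps of this class the correction runs from +0.3 kcal/mol to +1.9 kcal/mol in four cases of five, with +1.1 kcal/mol as its median; the step told here lies inside that range. For a further step of the class: its electronic barrier plus 1.1 kcal/mol, margin 0.8 kcal/mol: enough in at least four of five counted steps. For this step the sum is 47.7 kcal/mol, the computed barrier 48.1 kcal/mol: a gap of 0.4 kcal/mol, inside the margin.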